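`C(Nc1cc(C)[c:3]([O-:6])c(c1)-c1nc2c(s1)cccc2)(=O)c1c(Cl)ccc(c1)[N+]([O-])=O.[CH2:8](C=C)[Br:1]`

From the structures alone, the forecaster thought of the oxygen anion O6 as the atom to watch. The reaction as drawn is `C(Nc1cc(C)[c:3]([O-:6])c(c1)-c1nc2c(s1)cccc2)(=O)c1c(Cl)ccc(c1)[N+]([O-])=O.[CH2:8](C=C)[Br:1]>>C(=O)(Nc1cc(-c2nc3c(cccc3)s2)[c:3]([O:6][CH2:8]C=C)c(c1)C)c1c(Cl)ccc(c1)[N+](=O)[O-].[Br-:1]`. The step is a halide displacement at carbon by an aryloxide. The substrate carries its formal negative charge on O6, which is bonded to C3 of a ring that also bears a methyl group, a benzothiazole ring and an amide nitrogen. The allyl bromide has Br1 on C8, the methylene carbon next to the vinyl group. In this step O6-C8 forms and C8-Br1 breaks.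

The forecaster pictured O6 attacking C8 from the back and displacing Br1. It reasoned that an anion and a polar molecule attract each other, so that the electronic energy of the saddle point should lie close to that of the separated partners. The forecaster judged the anion a fairly poor nucleophile because its charge should be spread into the ring and further stabilised by the benzothiazole ring ortho to O6. The forecaster expected the large anion to bind the halide less tightly than a small one would. The forecaster expected the vinyl group to lower the barrier relative to a saturated primary bromide by delocalising the developing charge at C8. The forecaster concluded that the free energy barrier should come almost entirely from the cost of joining two species into one at standard pressure.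

The forecaster expected a moderately exothermic step because bromide should be a very stable leaving anion and a strong carbon-oxygen bond should form. It reasoned that the delocalised phenoxide should reduce that driving force. The forecaster concluded that the transition state should be somewhat early to central, with C8-Br1 stretched and O6-C8 well longer than its final length.

The origin of both energies and geometries is OrbMol v2, which is a neural network potential. Barriers start from the separate molecules, in gas-phase free energy (Grimme's treatment of low modes, 1 atm and 298 K), unless noted. This step carries a barrier of 20.0 kcal/mol. The blind forecast of 11.0 kcal/mol for the barrier lies 9.0 kcal/mol under the calculated value. The two sides of the step differ by an 8.1 kcal/mol reaction energy between the separated, relaxed molecules of both sides. On that measure and at this level the step is uphill, so the guess of a moderately exothermic step did not hold. One initial conformer lies behind the barrier.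

The bonding at the transition state comes next. The charges and the Wiberg bond orders stem from GFN2-xTB. The transition state carries O6-C8 with a bond order of 0.36 in the transition structure and C8-Br1 with a bond order of 0.35, beside C3-O6 with a bond order of 1.29. As for the two partners, the substrate has given up charge at the saddle point, and the allyl bromide has taken up charge at the saddle point.

The geometry remains. The new bond shows O6-C8 of length 1.47 Å at the path's end. The saddle point has O6-C8 of length 1.99 Å in the transition state. The guess of 2.03 Å for O6-C8 is 0.04 Å longer than the calculated value. The allyl bromide shows C8-Br1 at 1.98 Å at the path's start. The computed saddle point shows C8-Br1 measuring 2.56 Å at the transition state. The guess of 2.36 Å for C8-Br1 is 0.20 Å shorter than the calculated value. The potential approximates ωB97M-V in def2-TZVPD. The uphill reaction energy belongs to the gas phase, where nothing solvates the small halide ion; in a polar solvent such an alkylation as a rule runs downhill.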